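`C[C:9]1(C)[O:1][CH:7]=[C:5]1C(=O)C(F)(F)F>>C[C:9](C)=[C:5](C(=O)C(F)(F)F)[CH:7]=[O:1]`

`C[C:9]1(C)[O:1][CH:7]=[C:5]1c1ccccc1>>C[C:9](C)=[C:5](c1ccccc1)[CH:7]=[O:1]`

The two reactions drawn here belong to one class: read from left to right, each is a four-electron ring opening of a 2H-oxete.

The single change between the two structures is the group on C5: the trifluoroacetyl member has a trifluoroacetyl group there, a ketone carbonyl bearing a trifluoromethyl group, and the phenyl member has a phenyl ring. Everything else in the drawing is identical. Each reactant is a four-membered ring of one oxygen and three carbons, with one double bond in the ring. Going round it, O1 is bonded to C7, which carries a hydrogen; C7 is double-bonded to C5; C5 is bonded to C9, which carries two methyl groups; and C9 is bonded back to O1. In both members the reaction breaks O1-C9, and the ring opens. No bond forms between atoms that were apart. O1-C7 rises to a double bond, C5-C9 rises to a double bond, and C7-C5 drops to a single bond. The varied group sits directly on C5, a ring atom at one end of C7-C5 and of C5-C9, and next to C9, where the bond breaks. Each product is an open chain: C7 is an aldehyde carbon attached to C5, and C5 is double-bonded to C9, which keeps its two methyl groups.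

Each structure is the one optimised in the gas phase, and the solvent model is laid on it by a single point; the kind of energy and the level stay the same throughout: electronic energy, at B3LYP-D3(BJ)/def2-SVP; at 1.0 kcal/mol or less a gap counts as too close to call; either member's barrier starts from the reactant at its lowest located minimum.

The barriers in the gas phase are 18.9 kcal/mol for the trifluoroacetyl member and 24.5 kcal/mol for the phenyl member; the gap is 5.6 kcal/mol, and the lower barrier is the trifluoroacetyl member's.

In a conductor-like polarizable continuum model of acetonitrile the calculation gives 16.5 kcal/mol for the trifluoroacetyl member and 22.5 kcal/mol for the phenyl member; the trifluoroacetyl member's is the lower by 6.0 kcal/mol.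

The barriers move by -2.4 kcal/mol for the trifluoroacetyl member and by -2.0 kcal/mol for the phenyl member between the gas phase and the conductor-like model of acetonitrile; with its sign, as the phenyl member's barrier less the trifluoroacetyl member's, the gap reads +5.6 kcal/mol and then +6.0 kcal/mol: a move of 0.4 kcal/mol.

Among 368 counted pairs that 264 reactions of the class form, a single barrier moves by a median of 1.8 kcal/mol, the gap of a pair by a median of 0.4 kcal/mol, signs left aside; eight of ten gaps keep within 0.9 kcal/mol; the order that is called in the gas phase, in 296 pairs, stands in the conductor-like model of acetonitrile in 287, is turned round in none and is too close to call in 9; this pair is among those counted.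

If a further pair of this class is in question, the estimate of the gap in the conductor-like model of acetonitrile is the gap in the gas phase, to within 0.9 kcal/mol in eight cases of ten; a single barrier is another matter: its median move, 1.8 kcal/mol, is at least twice the gap's, 0.4 kcal/mol; these numbers leave aside how near the continuum model comes to the truth.

With 0.4 kcal/mol, the move of this pair's gap lies within the 0.9 kcal/mol that eight of ten keep; the trifluoroacetyl member has the lower barrier in the gas phase and in the conductor-like model of acetonitrile alike: the order holds.

How often such an estimate holds was counted on some computed cases of the class; for further cases it may hold less often.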